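What barrier does the step `[H]/[N:8]=[CH:2]\O.C=[C:4]1C[CH:7]1[NH2:1]>>[H]/[N:1]=[CH:7]\C[C:4](=C)[CH:2](O)[NH2:8]` have, and what does its transition state look like?

The forecaster thought of a concerted ring-opening transfer of the ene type as soon as it saw the structures. It reasoned that the electrons would move around a cyclic array of atoms in a single event. The forecaster argued that opening the small ring would lower the barrier. That gain would have to be weighed against the intrinsic cost of a concerted rearrangement. It expected a barrier above those of the easiest ring-opening steps and well below that of an unassisted carbon-carbon cleavage. For the geometry, the forecaster reasoned that the opening ring would let C4-C7 begin to break with little stretching. It expected H1 to stand roughly midway between N1 and N8 and slightly closer to N8. With the forming and breaking bonds both partly developed, the transition state should sit centrally.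

The answer starts from the two molecules. Partner A is `C=[C:4]1C[CH:7]1[NH2:1]`, which bears N1, C4, H1 and C7, and partner B is `[H]/[N:8]=[CH:2]\O`, which bears C2 and N8. In the drawn structures, C4 carries the exocyclic methylene group and shares a three-membered ring with C7, and C7 carries the amine nitrogen N1. C2 carries a hydroxyl group and a double bond to N8. Across the step, C2-C4 forms and N8-H1 forms, while C4-C7 breaks and N1-H1 breaks. C7-N1 rises to a double bond and C2-N8 drops to a single bond. The three-membered ring is lost, and the product is an open chain that keeps the methylene group on C4. At the transition state the reacting atoms N1, H1, N8, C2, C4 and C7 form a ring of six atoms.

Next comes the height of the barrier. Barriers are counted from the separated molecules; unless something else is named they are given in electronic energy, in the gas phase, at ωB97M-V/def2-TZVP//B3LYP-D3(BJ)/def2-SVP. The cost at the saddle point can be split into the distortion of each partner and the interaction between them. In the calculation, the 65.6 kcal/mol of electronic energy to distort partner A, the 8.5 kcal/mol of electronic energy to distort partner B and the electronic interaction energy of -37.1 kcal/mol between them add up to the barrier of 37.0 kcal/mol in electronic energy above the separated molecules at B3LYP-D3(BJ)/def2-SVP in the gas phase. Three levels can then be set side by side. On the geometries optimised at B3LYP-D3(BJ)/def2-SVP, the saddle point's and those of the minima on both sides, the barrier in electronic energy above the separated molecules in the gas phase comes to 37.0 kcal/mol at B3LYP-D3(BJ)/def2-SVP, 48.0 kcal/mol at M06-2X/def2-TZVP and 47.8 kcal/mol at ωB97M-V/def2-TZVP. The blind forecast of 31.0 kcal/mol for the barrier in electronic energy above the separated molecules at ωB97M-V/def2-TZVP//B3LYP-D3(BJ)/def2-SVP in the gas phase was 16.8 kcal/mol too low.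

Now the geometry of the saddle point. The carbon-carbon bond being made spans C2-C4 at 2.49 Å at the transition state, and the product has C2-C4 at 1.52 Å at the product end of the path. The departing hydrogen starts with N1-H1 at 1.03 Å at the reactant end of the path and reaches N1-H1 at 1.27 Å at the transition state. The ring bond starts with C4-C7 at 1.48 Å at the reactant end of the path, and the optimised saddle point has C4-C7 at 2.04 Å at the transition state. The forecast of 2.05 Å for C4-C7 was 0.01 Å too long, which counts as a hit. The hydrogen's new partner ends with N8-H1 at 1.02 Å at the product end of the path, and the saddle point has N8-H1 at 1.29 Å at the transition state. The forecast of 1.35 Å for N8-H1 was 0.06 Å too long, which counts as a hit.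

The motion across the saddle point comes next, and the structure has a single imaginary frequency of 1295i cm-1. Of the stretching of the four forming and breaking bonds in the imaginary mode, N8-H1 makes up 52%, and of the stretching of the four forming and breaking bonds in the imaginary mode, N1-H1 makes up 47%.

How far has each bond come? The bond orders are of Wiberg's kind, in the IAO basis and the charges are IAO charges, at B3LYP-D3(BJ)/def2-SVP. The two bonds being made appear as C2-C4 with a bond order of 0.28 at the transition state and N8-H1 with a bond order of 0.44. The two bonds being broken appear as C4-C7 with a bond order of 0.36 and N1-H1 with a bond order of 0.46. The remaining pair in the ring of six appears as C7-N1 with a bond order of 1.53 and C2-N8 with a bond order of 1.49. On the carbon skeleton, C4-C7 has covered 64% of the way to its product bond order, and C2-C4 has covered 29% of the way to its product bond order. At the transition state, C2-C4 is less advanced than C4-C7. On the hydrogen's side, N8-H1 has covered 45% of the way to its product bond order at the transition state, and N1-H1 has covered 48% of the way to its product bond order. N1-H1 and N8-H1 are about equally far along at the transition state. Along the path the bonds change in one stage. On average the four forming and breaking bonds stand at 46% of their change in bond order at the transition state. The blind forecast that the transition state would be central holds: this is a central transition state.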